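In the reaction as drawn, `Fc1ccc([C:1]#[N+:2][N-:6][C:3](c2ccccc2)=[O:8])cc1>>Fc1ccc(-[c:1]2[o:8][c:3](-c3ccccc3)[n:6][n:2]2)cc1`, a para-fluorophenyl group sits on C1 and an unsubstituted phenyl group on C3. The step drawn here, read from left to right, is a ring closure of an N-acyl nitrile imine to a 1,3,4-oxadiazole. The reactant is an open chain of five heavy atoms, C1, N2, N6, C3 and O8, with an aryl group on each of its two carbons. C1 bears the para-fluorophenyl ring and is joined by a triple bond to N2, which carries a formal positive charge. N2 is singly bonded to N6, which carries a formal negative charge and has no hydrogen. N6 is singly bonded to C3, and C3 holds a double bond to O8 as well as its phenyl group, which places a carbonyl group directly on N6. O8 has no further substituent and ends the chain. The two formal charges cancel, and the reactant is neutral overall. C1 and O8, the two ends of the chain, are unbonded in the reactant. The new bond C1-O8 forms and closes the ring. C3-O8 drops to a single bond. N6-C3 rises to a double bond. C1-N2, a triple bond in the reactant, is drawn as a double bond of the ring in the product. No bond breaks in this step, and no hydrogen moves. The product, `Fc1ccc(-[c:1]2[n:2][n:6][c:3](-c3ccccc3)[o:8]2)cc1`, is an uncharged five-membered ring of one oxygen, two carbons and two adjacent nitrogens. In it, C1 bears O8, N2 and the para-fluorophenyl group, while C3 bears O8, N6 and the phenyl group. The geometries come from B3LYP-D3(BJ)/def2-SVP; the barriers, electronic energies in the gas phase, count from the reactant at its lowest located minimum. -0.2 kcal/mol: by so much this step's barrier moves from B3LYP-D3(BJ)/def2-SVP, 6.4 kcal/mol, to B3LYP-D3(BJ)/def2-TZVP, 6.2 kcal/mol. The 97 steps of its class computed alike show -0.2 kcal/mol in the median for that change, eight of ten between -0.9 kcal/mol and -0.1 kcal/mol: this step lies inside that span. The class's median move, -0.2 kcal/mol, is small: what counts on a next step of this class computed alike is the allowance: the barrier at B3LYP-D3(BJ)/def2-SVP with the median added came within 0.7 kcal/mol of the barrier at B3LYP-D3(BJ)/def2-TZVP in eight of ten or more of these steps. For this step too the sum came within the allowance: 6.2 kcal/mol, 0.0 kcal/mol from its barrier at B3LYP-D3(BJ)/def2-TZVP; with nothing added the two barriers lie 0.2 kcal/mol apart; this step is one of the 97 steps counted.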